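Question: for the rearrangement `C=[C:5](C/[C:9](N)=[CH:7]\N)[CH:1]=O>>C=[C:5]1C[C:9]1(N)[CH:7](N)[CH:1]=O`, how high is the barrier, how long are the changing bonds at the saddle point, and where along the path does the saddle point lie?

The forecaster could see the two drawn structures, the list of bonds that change, and the method and medium to be used. It could see no energy, no length and no bond order. The structures say this much. In `C=[C:5](C/[C:9](N)=[CH:7]\N)[CH:1]=O` the aldehyde carbon C1 is bonded to C5, which also carries the terminal methylene group. A methylene bridge links C5 to C9. C9 bears an amino group and is joined by a double bond to C7, which bears the second amino group. In `C=[C:5]1C[C:9]1(N)[CH:7](N)[CH:1]=O` the formyl group stands on C7, and C5, the bridging methylene and C9 make up a ring of three atoms. So C1-C7 forms, C9-C5 forms and C5-C1 breaks, while C9-C7 drops to a single bond. The four reacting atoms C1, C5, C9 and C7 make up a ring at the transition state.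

The forecaster reasoned that C7 would be the nucleophilic end of the enamine and should attack the aldehyde carbon C1. It thought that C9 would then turn electrophilic and could bond to C5 while the old bond of C5 lets go. The forecaster judged that the small ring with its exocyclic double bond would be costly to build. It reasoned that the loss of a conjugated bond would not be repaid by the new bonds, so the product should lie above the reactant. From that the forecaster inferred that the transition state would be shifted toward the product, hence late. It expected the old bond to be stretched at that point and the new bond to the formyl carbon to be on its way, with the breaking bond expected to be slightly the longer of the two. The forecaster argued that a migration forced to happen along with a ring closure would suffer from poor orbital alignment, so the barrier should be high. It thought that the amino groups would give some relief by stabilising positive character at C9.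

Now the calculation, geometry to begin with. The saddle point has lengths of 1.92 Å for C9-C5 and 1.58 Å for C1-C7 and 1.96 Å for C5-C1 at the transition state. For reference, the calculation gives C1-C7 at 1.52 Å at the product end of the path, and it gives C5-C1 at 1.48 Å at the reactant end of the path. A word on terms: by bond order is meant the Wiberg bond order in the IAO basis, by charge the IAO charge, at B3LYP-D3(BJ)/def2-SVP. On that measure, C1-C7 has covered 90% of the way to its product bond order at the transition state, and C5-C1 has covered 54% of the way to its product bond order. For the ring-closing bond, C9-C5 has covered 36% of the way to its product bond order. On the sequence, along the path C1-C7 changes before C9-C5, and along the path C1-C7 changes before C5-C1. The calculation also finds that the path has a single stage. As for the charges, the calculation gives C9 with a charge of 0.04 e at the reactant end of the path and then C9 with a charge of 0.22 e at the transition state.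

Next the energies, and their convention: barriers are counted from the minimum at the reactant end of the path; unless something else is named they are given in electronic energy, in the gas phase, at M06-2X/def2-TZVP//B3LYP-D3(BJ)/def2-SVP. Between the two ends the calculation gives a reaction energy of 24.4 kcal/mol in electronic energy between the minima at the two ends of the path at M06-2X/def2-TZVP//B3LYP-D3(BJ)/def2-SVP in the gas phase. For the climb it gives a barrier of 66.4 kcal/mol in electronic energy above the minimum at the reactant end of the path at M06-2X/def2-TZVP//B3LYP-D3(BJ)/def2-SVP in the gas phase.

The verdicts, item by item. On the position of the saddle point: the blind forecast that the transition state would be late holds: the saddle point is late. On the bond from the formyl carbon to the enamine carbon: the blind forecast of 2.15 Å for C1-C7 at the transition state came out 0.57 Å too long. On the bond that lets the formyl group go: the forecast of 2.20 Å for C5-C1 came out 0.24 Å too long. On the height of the barrier: the blind forecast of 47.0 kcal/mol for the barrier in electronic energy above the minimum at the reactant end of the path at M06-2X/def2-TZVP//B3LYP-D3(BJ)/def2-SVP in the gas phase came out 19.4 kcal/mol too low.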